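`CCOC(=O)[C@:2]1(CC)[CH2:4][C:5](=O)[O:6]1`

The bonds in question are C4-C5, C2-O6, C4-C2 and O6-C5, all in `CCOC(=O)[C@:2]1(CC)[CH2:4][C:5](=O)[O:6]1>>CCOC(=O)[C:2](CC)=[CH2:4].O=[C:5]=[O:6]`. The step drawn here, read from left to right, is a loss of carbon dioxide from a beta-lactone ([2+2] cycloreversion to an alkene).

The reactant has one four-membered ring, made up of C2, C4, C5 and O6 in that order. C2 is a quaternary stereocentre: it is bonded to O6 and C4 in the ring, and outside the ring it bears an ethyl group and an ethyl ester group, the latter joined through its carbonyl carbon. C4 is a ring methylene with two hydrogens and no other substituent, and it stands between C2 and C5. C5 is the carbonyl carbon of the lactone: it is bonded to C4 and O6 in the ring and carries a doubly bonded oxygen outside it. O6 is the ring oxygen, it joins C5 to C2, and it bears nothing else.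

Two bonds break, C4-C5 and C2-O6. They lie opposite each other in the ring and share no atom. The ring is therefore cut in two places, and it comes apart into two fragments, one holding C2 and C4, the other holding C5 and O6. C4-C2 rises to a double bond. O6-C5 rises to a double bond. The new alkene has the ethyl group and the ethyl ester group on C2 and a methylene end at C4, and the second product is carbon dioxide, with C5 doubly bonded to O6 and to its original carbonyl oxygen.

Barriers from the reactant at its lowest located minimum, in electronic energy, in the gas phase, on geometries optimised at B3LYP-D3(BJ)/def2-SVP. At B3LYP-D3(BJ)/def2-SVP this step's barrier is 34.6 kcal/mol, at B3LYP-D3(BJ)/def2-TZVP 32.3 kcal/mol: a move by -2.3 kcal/mol. That move has a median of -3.1 kcal/mol in its class (166 steps computed alike) and runs from -3.9 kcal/mol to -2.3 kcal/mol in eight of ten: this step lies at the upper edge of that span. In eight of ten or more of these steps the class's median, added to the barrier at B3LYP-D3(BJ)/def2-SVP, gave the barrier at B3LYP-D3(BJ)/def2-TZVP to within 0.8 kcal/mol: on a next step of the class computed alike allow for that much. Tried on this step: 31.5 kcal/mol expected, 32.3 kcal/mol found at B3LYP-D3(BJ)/def2-TZVP: off by 0.8 kcal/mol, inside the allowance. On the same geometries the more reliable ωB97M-V/def2-TZVP gives this step a barrier of 41.2 kcal/mol.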